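What does the step `C[C:9](=[O:5])[CH:4](C)[CH:1](N)N.[OH2:6]>>C[C:9]([OH:5])([CH:1](N)N)[CH:4](C)[OH:6]` do to its bonds, and how far and which way is the barrier of its saddle point corrected? At the saddle point the reacting atoms form a ring of six atoms, which runs C9, C1, C4, O6, H6, O5 and back to C9. In this step a carbon-carbon bond forms, a carbon-oxygen bond forms, a hydrogen-oxygen bond forms, a carbon-carbon bond breaks, a hydrogen-oxygen bond breaks and a carbon-oxygen double bond becomes a single bond; the steps of its class, steps that start from two molecules, taken from a public data set and computed anew, all share this pattern of bonds between the same elements. Of a structure only the changing bonds, and which of them have an atom in common, decide on membership; 10 non-hydrogen atoms is the largest member's size. One reactant, `C[C:9](=[O:5])[CH:4](C)[CH:1](N)N`, is a ketone: C9 bears a methyl group, the double bond to O5 and C4. C4 stands between C9 and C1 and bears a methyl group and one hydrogen, and C1 bears one hydrogen and two amino groups. C9 and C1 have no bond to each other in this reactant. The other reactant, `[OH2:6]`, is water, in which O6 bears H6 and one further hydrogen. At C1, C1-C4 breaks and C9-C1 forms. At O6, O6-H6 breaks and C4-O6 forms. At O5, O5-H6 forms and C9-O5 drops to a single bond. The product `C[CH:4]([OH:6])[C:9](C)([OH:5])[CH:1](N)N` is a diol: C9 now bears C1 and the hydroxyl group of O5 and the former H6, along with its methyl group and C4, and C4 now bears the hydroxyl group of O6, along with its methyl group and its hydrogen. Both barriers count from the separated molecules, at B3LYP-D3(BJ)/def2-SVP, with geometries and harmonic frequencies of that level, as ideal gases at 298.15 K and 1 atm each; in this class two molecules meet at the saddle point. To reach a free energy of activation the electronic barrier is corrected for zero-point energy, for thermal enthalpy and, through minus the temperature times its change, for entropy. +10.6 kcal/mol: that is the correction of this step, whose barrier is 54.5 kcal/mol in electronic energy and 65.1 kcal/mol in free energy. The entropy term alone comes to +11.8 kcal/mol: at the saddle point two molecules move as one unit, and free motion has turned into vibration. Among 33 steps of this class the correction runs from +9.7 kcal/mol to +11.7 kcal/mol in four cases of five, with +10.9 kcal/mol as its median; the step told here lies inside that range. With 10.9 kcal/mol added, the electronic barrier met the barrier in free energy within 1.2 kcal/mol in at least four of five counted steps; the same serves for a further step of the class. On this step the rule predicts 65.4 kcal/mol, the calculation finds 65.1 kcal/mol, 0.3 kcal/mol away, inside the margin.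

How often such an estimate holds was counted on some computed cases of the class; for further cases it may hold less often.

This step's electronic barrier is better taken from ωB97M-V/def2-TZVP, which on the same geometries gives 65.5 kcal/mol.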